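What can be read off the drawings before anything is computed? The dimethoxymethyl member is `COC(OC)[C:3](=[O:5])[CH2:9][SiH:8](C)C` and the hydrogen member is `C[SiH:8](C)[CH2:9][CH:3]=[O:5]`. In both, silicon Si8 carries two methyl groups and a hydrogen and sits on the methylene carbon C9, and C9 is joined to the carbonyl carbon C3, which bears O5. The varied group stands directly on C3, itself a reacting atom, one bond from O5 and one from C9. The two reactions as drawn are `COC(OC)[C:3](=[O:5])[CH2:9][SiH:8](C)C>>COC(OC)[C:3]([O:5][SiH:8](C)C)=[CH2:9]` and `C[SiH:8](C)[CH2:9][CH:3]=[O:5]>>C[SiH:8](C)[O:5][CH:3]=[CH2:9]`. Si8-O5 forms and Si8-C9 breaks, while C9-C3 rises to a double bond and C3-O5 drops to a single bond.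

What should a group on C3 do to such a step? The forecaster reasoned that the attack of O5 on silicon would drive the step. It expected the dimethoxymethyl group to pull electron density out of C3 and O5 through its two oxygens, and it reasoned that O5 would then be a weaker donor toward Si8. The methoxy groups would have to keep clear of the methyl groups on silicon, at some cost in energy. The forecaster concluded that the hydrogen member would have the lower barrier, and it guessed how large the gap would be.

What follows is electronic energy at ωB97M-V/def2-TZVP on geometries from B3LYP-D3(BJ)/def2-SVP in the gas phase wherever nothing else is named, with each barrier counted from the reactant at its lowest located minimum. The blind forecast that the hydrogen member would have the lower barrier holds: the barrier in electronic energy above the reactant at its lowest located minimum at ωB97M-V/def2-TZVP//B3LYP-D3(BJ)/def2-SVP in the gas phase for the dimethoxymethyl member, 33.7 kcal/mol, is higher than that for the hydrogen member, 31.8 kcal/mol. On the size of the gap, the blind forecast of 2.0 kcal/mol for the gap by which the hydrogen member would lie below the other, both barriers taken in electronic energy above the reactant at its lowest located minimum at ωB97M-V/def2-TZVP//B3LYP-D3(BJ)/def2-SVP in the gas phase, came out 0.1 kcal/mol too large, which counts as a hit. What separates the two barriers in the calculation? In the computed energies, the barrier in electronic energy above the reactant at its lowest located minimum at ωB97M-V/def2-TZVP//B3LYP-D3(BJ)/def2-SVP in the gas phase of the dimethoxymethyl member lies 1.9 kcal/mol above that of the hydrogen member.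

A barrier alone says nothing about the saddle point, so what has to be known next is how each bond stands there. The charges are IAO charges and the bond orders are of Wiberg's kind, in the IAO basis, at B3LYP-D3(BJ)/def2-SVP. The two bonds at silicon come up for inspection with the varied group in place. Si8-C9 and Si8-O5 are about equally far along at the transition state of the dimethoxymethyl member. And with hydrogen on C3? Si8-C9 and Si8-O5 are about equally far along at the transition state of the hydrogen member.

Where on the path does the saddle point sit? The transition state is central in both members. Do the charges on the reacting atoms, or the evenness of the bond changes, tell the two apart? The two members are about the same in the mean share of their change in bond order that the two forming and breaking bonds have made, the charge on Si8, the charge on C9, the charge on O5 and the synchronicity, all at the transition state.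

Where does the step end? In the calculation, the reaction energy in electronic energy between the separate, relaxed molecules of the two sides at ωB97M-V/def2-TZVP//B3LYP-D3(BJ)/def2-SVP in the gas phase for the dimethoxymethyl member, -8.8 kcal/mol, is higher than that for the hydrogen member, -11.5 kcal/mol.

One check remains, on the method: the energies can also be taken from the geometry calculation itself. There, the barrier in electronic energy above the reactant at its lowest located minimum at B3LYP-D3(BJ)/def2-SVP in the gas phase for the dimethoxymethyl member, 38.4 kcal/mol, is higher than that for the hydrogen member, 35.0 kcal/mol.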